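Both paths leave from one structure, `CC(C)C[C:6]1([N+:3](=[O:5])[O-:10])CC[CH2:9]1`. It is a four-membered carbon ring in which one quaternary carbon, C6, bears a nitro group through N3 and also an isobutyl chain. Two kinds of methylene stand next to C6: those of the ring and the one that links the chain to the ring. Each path takes one hydrogen from one of these carbons and hands it to the nitro oxygen O10, and in each path the nitro group leaves C6 with that hydrogen on it. The fork lies in the carbon that gives up the hydrogen.

Path 2 reaches into the ring: `CC(C)C[C:6]1([N+:3](=[O:5])[O-:10])CC[CH2:9]1>>CC(C)C[C:6]1=[CH:9]CC1.[N:3](=[O:5])[OH:10]`. Three drawn bonds change here. H9-O10 forms, H9-C9 breaks and C6-N3 breaks, with C9 a ring methylene carbon. C9-C6 rises to a double bond. The products are `CC(C)CC1=CCC1`, where the ring carries the double bond and the isobutyl chain stays as it was, and the small molecule `O=NO`.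

Path 1 reaches into the chain: `CC(C)[CH2:7][C:6]1([N+:3](=[O:5])[O-:10])CCC1>>CC(C)[CH:7]=[C:6]1CCC1.[N:3](=[O:5])[OH:10]`. The hydrogen now has the label H7, and its carbon, C7, is the chain methylene. H7-O10 forms, H7-C7 breaks and C6-N3 breaks. C7-C6 rises to a double bond. The products are `CC(C)C=C1CCC1`, where the ring itself stays saturated and the double bond joins it to the chain, and again `O=NO`. The ring stays four-membered in both alkenes.

Three questions stand open. What do the two transition states look like? How high is the barrier of each path? What sets the two saddle points apart?

The geometries and charges come from one scheme: the bond orders are of Wiberg's kind, in the IAO basis and the charges are IAO charges, at B3LYP-D3(BJ)/def2-SVP. Path 2 comes to a saddle point with 1.28 Å for H9-O10 and 1.35 Å for H9-C9 and 2.30 Å for C6-N3 at the transition state of path 2. The hydrogen on its way and the carbon it is leaving carry 0.28 e on H9 and -0.30 e on C9.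

The chain path has the same three bonds in play, on its own atoms. Its saddle point shows 1.31 Å for H7-O10 and 1.32 Å for H7-C7 and 2.35 Å for C6-N3 at the transition state of path 1. The matching charges are 0.27 e on H7 and -0.29 e on C7.

With both geometries in place, the energies can come in. In this account, unless something else is named, an energy here is an electronic energy at ωB97M-V/def2-TZVP on geometries from B3LYP-D3(BJ)/def2-SVP in the gas phase and a barrier is counted from the reactant at its lowest located minimum. For the two saddle points, going from path 1 to path 2 raises the barrier in electronic energy above the reactant at its lowest located minimum at ωB97M-V/def2-TZVP//B3LYP-D3(BJ)/def2-SVP in the gas phase by 2.3 kcal/mol, from 47.4 kcal/mol to 49.7 kcal/mol. The verdict on the two routes is short: path 1 is favoured over path 2, of the paths computed.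

Each path ends in two separate molecules, an alkene and the same small partner. How do these two pairs stand against the reactant? The reaction energy in electronic energy between the separate, relaxed molecules of the two sides at ωB97M-V/def2-TZVP//B3LYP-D3(BJ)/def2-SVP in the gas phase on path 1, 24.3 kcal/mol, is lower than that on path 2, 25.8 kcal/mol.

Where do the saddle points stand along their paths? The transition state is late in both paths.

Inside path 1, the bond to the nitro group can be set beside the two bonds of the moving hydrogen. At the transition state of path 1, C6-N3 is further along than H7-C7. For the new bond to oxygen, at the transition state of path 1, H7-O10 is less advanced than C6-N3.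

Now the bond that both paths break, the one between the ring carbon and the nitrogen. C6-N3 at the transition state of path 1, 2.35 Å, is longer than that bond at the transition state of path 2, 2.30 Å.

And the three atoms that both paths share at the reacting centre, the ring carbon, the nitrogen and the receiving oxygen? The two paths are about the same in the charge on C6, the charge on N3 and the charge on O10, all at the transition state.

How does the gap read at the level of the geometries? The barrier in electronic energy above the reactant at its lowest located minimum at B3LYP-D3(BJ)/def2-SVP in the gas phase on path 1, 44.3 kcal/mol, is lower than that on path 2, 47.1 kcal/mol.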